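The first partner, `[CH:4]#[N+:9][CH2-:3]`, is a chain of three heavy atoms. Its central nitrogen N9 carries a formal positive charge, the methylene end C3 carries a formal negative charge, and the other end, C4, bears one hydrogen and is drawn with a triple bond to N9. The second partner, `C[C:6](C)=[CH:2]C#N`, is an alkene whose two ends differ in what they carry. C6 holds two methyl groups, while C2 holds one hydrogen and the cyano group. In the product `C[C:6]1(C)[CH2:3][N:9]=[CH:4][C@@H:2]1C#N` the atoms C6, C3, N9, C4 and C2 are linked in that sequence into a closed loop, and the drawn molecule is a five-membered ring with the two methyl groups and the cyano group on neighbouring ring carbons. Reading the two sides against each other names the bonds that change. C4-C2 forms, which joins the terminus bearing one hydrogen to the carbon with the cyano group. C3-C6 forms, which joins the methylene end to the carbon with the two methyl groups. C2-C6 drops to a single bond. The link from N9 to C4 is drawn triple in the reactant and double in the ring.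

The structures leave several things open. How high is the barrier? Where on the path does the transition state lie? How long are the two new bonds at the start of the bond changes, and how long are they near the end? Does the path pass through an intermediate?

Two conventions are needed for the numbers: the bond orders are of Wiberg's kind, in the IAO basis, and what follows is electronic energy at B3LYP-D3(BJ)/def2-SVP in the gas phase wherever nothing else is named, with each barrier counted from the complex of the two partners. The place to look at the reactant end is the pair of gaps between the termini of the three-atom chain and the two alkene carbons: 3% into the stretch of the path in which the bonds change, the electronic energy at B3LYP-D3(BJ)/def2-SVP in the gas phase stands at 7.7 kcal/mol above the complex of the two partners; C4-C2 is 2.75 Å long (bond order 0.05), C3-C6 is 2.74 Å long (0.06). The next thing to locate is the top of the profile, and the transition state lies at 34% of the stretch of the path in which the bonds change. For the height of that saddle point the calculation gives a barrier of 12.9 kcal/mol in electronic energy above the complex of the two partners at B3LYP-D3(BJ)/def2-SVP in the gas phase. A single-point energy on the same geometry yields a barrier of 14.6 kcal/mol in electronic energy above the complex of the two partners at ωB97M-V/def2-TZVP//B3LYP-D3(BJ)/def2-SVP in the gas phase. As to the position of this point, judged by how far the bond changes have come, the transition state is early. On the question of an intermediate, the path runs in one stage. Each new bond has its own midpoint on the path: C4-C2 reaches half of its change at 56% of the stretch of the path in which the bonds change, and C3-C6 reaches half of its change at 48% of that stretch. Beyond both midpoints the same two distances and the energy are read once again, now on the product side: 74% into the stretch of the path in which the bonds change, the electronic energy at B3LYP-D3(BJ)/def2-SVP in the gas phase stands at 14.1 kcal/mol below the complex of the two partners; C4-C2 is 2.03 Å long (bond order 0.69), C3-C6 is 1.88 Å long (0.81).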